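The forecaster had the drawn structures and the list of bonds that change in front of it, and it had no number from the calculation: no energy, no distance, no charge. So start where it started, with the molecules on the page. The reaction as drawn is `[CH2:1]=[O+:2][O-:5].COC(=O)[C:8]1=[CH:3]CCC1=O>>COC(=O)[C@@:8]12C(=O)CC[C@@H:3]1[CH2:1][O:2][O:5]2`. As drawn, from left to right, this step is a 1,3-dipolar cycloaddition of a carbonyl oxide to an alkene. Partner A is `[CH2:1]=[O+:2][O-:5]`, which bears C1, O2 and O5, and partner B is `COC(=O)[C:8]1=[CH:3]CCC1=O`, which bears C3 and C8.

Partner A is a chain of three atoms: a methylene end, C1, joined to O2, and O2 joined to O5, with a formal plus charge on O2 and a formal minus charge on O5. Partner B is a five-membered ring ketone. Its ring double bond runs from C3, which bears one hydrogen, to C8, which bears the ester group and is joined to the ketone carbon. Two bonds form, C1-C3 and O5-C8. C1-O2 drops to a single bond, and so does C3-C8. The drawn product has two five-membered rings sharing one bond, with the two oxygens side by side in the new ring.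

From these drawings the forecaster reasoned that the alkene should be strongly polarized, with C3 as its electron-poor carbon. It mistook C1 for the end of the dipole best able to give electron density, which in a carbonyl oxide is the terminal oxygen, O5. C8 would have no hydrogen, and the forecaster thought the approach of O5 to that carbon should be hard. The forecaster expected C1-C3 to be the shorter of the two forming bonds at the transition state, with O5-C8 the longer. It argued that a high-energy dipole and a polarized alkene should make the addition easy. The forecaster judged that the full substitution at C8 should push the barrier above that of a bare alkene. It concluded that the transition state should be early, with both forming bonds still long.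

Now to the calculation. The path runs in one stage. Take the new carbon-carbon contact: the optimised structure has a C1-C3 distance of 2.30 Å at the transition state. The forecast of 2.20 Å for C1-C3 is 0.10 Å shorter than the calculated value and counts as a hit. Over at C8 the structure shows an O5-C8 distance of 2.41 Å. The forecast of 2.40 Å for O5-C8 is 0.01 Å shorter than the calculated value and counts as a hit. For scale, the finished ring has a C1-C3 distance of 1.53 Å at the product end of the path and an O5-C8 distance of 1.44 Å.

The charges are IAO charges and the bond orders are of Wiberg's kind, in the IAO basis, at B3LYP-D3(BJ)/def2-SVP. With that settled, how far have the bonds come at the saddle point? The two new bonds show C1-C3 with a bond order of 0.25 at the transition state and O5-C8 with a bond order of 0.15. The two bonds drawn double in the reactants show C1-O2 with a bond order of 1.40 and C3-C8 with a bond order of 1.55. Counted against the whole change, C1-C3 has made 22% of its change in bond order, and O5-C8 has made 13% of its change in bond order. On average the two forming bonds stand at 17% of their change in bond order, with a synchronicity of 0.75 at the transition state. The blind forecast that the transition state would be early holds: the transition state is early.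

Next, the orbitals of the separate partners. Partner A has the HOMO of partner A at -6.7 eV at B3LYP-D3(BJ)/def2-SVP and the LUMO of partner A at -2.6 eV at B3LYP-D3(BJ)/def2-SVP. Partner B has the HOMO of partner B at -6.8 eV at B3LYP-D3(BJ)/def2-SVP and the LUMO of partner B at -1.9 eV at B3LYP-D3(BJ)/def2-SVP. The gap from the HOMO of partner B to the LUMO of partner A at B3LYP-D3(BJ)/def2-SVP, 4.2 eV, is smaller than the gap from the HOMO of partner A to the LUMO of partner B at B3LYP-D3(BJ)/def2-SVP, 4.8 eV.

That leaves the energy. Unless something else is named, an energy here is an electronic energy at ωB97M-V/def2-TZVP on geometries from B3LYP-D3(BJ)/def2-SVP in the gas phase, and a barrier is counted from the complex of the two partners. Over the whole step the calculation arrives at a reaction energy in electronic energy between the minima at the two ends of the path at ωB97M-V/def2-TZVP//B3LYP-D3(BJ)/def2-SVP in the gas phase that comes to -54.1 kcal/mol. The climb to the saddle point comes out as a barrier in electronic energy above the complex of the two partners at ωB97M-V/def2-TZVP//B3LYP-D3(BJ)/def2-SVP in the gas phase that comes to 3.1 kcal/mol. The blind forecast of 7.0 kcal/mol for the barrier in electronic energy above the complex of the two partners at ωB97M-V/def2-TZVP//B3LYP-D3(BJ)/def2-SVP in the gas phase lies 3.9 kcal/mol over the calculated value.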